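`N#C[C:8]1=[C:3](C2CC2)[C@H:2]2O[C@@H:1]1[CH:7]=[CH:5]2`

A cyano group sits on C8 and a cyclopropyl group on C3, the two carbons of one double bond in the reaction `N#C[C:8]1=[C:3](C2CC2)[C@H:2]2O[C@@H:1]1[CH:7]=[CH:5]2>>N#C[C:8]#[C:3]C1CC1.o1[cH:2][cH:5][cH:7][cH:1]1`. As drawn, from left to right, this step is a retro-Diels-Alder loss of an alkyne from a 7-oxanorbornadiene to a furan. Next to these carbons stand C1 and C2: C1 is bonded to C8, C2 is bonded to C3, each bears one hydrogen, and a single oxygen links the two. C1 and C2 are also joined through C7 and C5, and the double bond C5-C7 carries one hydrogen on each of its carbons. The product side holds two separate molecules. One is the alkyne `N#C[C:8]#[C:3]C1CC1`, in which C8 is bonded to the cyano carbon and to C3, and C3 to the cyclopropyl ring and to C8. The other is furan, `[cH:7]1[cH:5][cH:2]o[cH:1]1`, a five-membered ring of one oxygen and four carbons. C2-C3 and C1-C8 break, and no new bond joins two atoms that were apart in the reactant. C8-C3, a double bond in the reactant, is a triple bond in the alkyne. In the furan, C2 and C1 stand next to the oxygen, with C5 and C7 between them. C2-C5 and C7-C1 gain double-bond character, and C5-C7 drops to a single bond. Both substituents end up on the alkyne, and the four ring carbons of the furan each carry one hydrogen. Reaction energies are differences between the separate, relaxed molecules of the two sides; electronic energies in the gas phase are used throughout; both levels are run on one set of geometries, from B3LYP-D3(BJ)/def2-SVP. From M06-2X/def2-TZVP to ωB97M-V/def2-TZVP this step's reaction energy goes from 11.0 kcal/mol to 16.4 kcal/mol, a shift of +5.4 kcal/mol. Among the 242 steps counted for this class, shifts run from +3.7 kcal/mol to +5.5 kcal/mol in eight cases of ten, with a median of +4.5 kcal/mol; this step is among those counted and lies inside that span. As to a further step of the class, the reaction energy at ωB97M-V/def2-TZVP is estimated as the one at M06-2X/def2-TZVP plus 4.5 kcal/mol, usually to within 1.0 kcal/mol, that span's farthest reach from its median; such a margin covers the move from one level to the other and says nothing of the error left at the second. Worked on this step, 11.0 kcal/mol plus 4.5 kcal/mol makes 15.5 kcal/mol; the calculation at ωB97M-V/def2-TZVP has 16.4 kcal/mol, 0.9 kcal/mol away, inside the margin.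

How often such an estimate holds was counted on some computed cases of the class; for further cases it may hold less often.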